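Which groups sit on the reacting atoms of `C[C:6](=O)[O:4]/[CH:1]=[N:3]/O>>C[C:6](=O)[N:3](O)[CH:1]=[O:4]`, and what kind of step is this? The steps of one class all share one pattern of changing bonds between the same elements; in this step a carbon-nitrogen bond forms, a carbon-oxygen bond breaks, a carbon-oxygen single bond becomes a double bond and a carbon-nitrogen double bond becomes a single bond; the members are steps that start from one molecule, taken from two public data sets and computed anew. The sorting looks at the changing bonds and at which of them share an atom, at nothing beyond in the molecule; the members hold up to 9 non-hydrogen atoms.

What stands around those atoms in the reactant? C6 is the carbonyl carbon of an acetyl group: it bears a methyl group and a doubly bonded oxygen, and its remaining single bond runs to O4. O4 links this acetyl group to C1. C1 bears one hydrogen and a double bond to N3, and N3 bears a hydroxyl group.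

Which bonds change between these atoms? C6-O4 breaks and C6-N3 forms, and the acetyl group passes from O4 to N3. C1-O4 rises to a double bond, and C1-N3 drops to a single bond.

What shape do the reacting atoms take at the saddle point? There C1, O4, C6 and N3 form a ring of four atoms.

What is new in the product? N3 carries the acetyl group and a formyl group beside its hydroxyl group; C1 is the formyl carbon, and O4 is its oxygen.

Gas phase, electronic energies, barriers from the minimum at the reactant end of the path; the geometries come from B3LYP-D3(BJ)/def2-SVP.

This step's barrier is 29.5 kcal/mol at M06-2X/def2-TZVP and 26.7 kcal/mol at ωB97M-V/def2-TZVP: it moves by -2.8 kcal/mol. Of its class 50 steps are computed alike: for them that move has a median of -2.9 kcal/mol, and eight of ten lie between -4.6 kcal/mol and -2.2 kcal/mol: this step lies inside that span. The barrier at ωB97M-V/def2-TZVP of a next step computed alike is estimated by its barrier at M06-2X/def2-TZVP with the class's median added, give or take 1.7 kcal/mol: it held in eight of ten or more of these steps. With nothing added this step's barriers at M06-2X/def2-TZVP and at ωB97M-V/def2-TZVP lie 2.8 kcal/mol apart; with the median added the sum reads 26.6 kcal/mol and misses by 0.1 kcal/mol: within the allowance. This step is itself among the 50 steps counted.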